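Here is the step on the board: `O=[C:2]1[C@H:11]2[CH:8]=[C:5](Cl)[C@@H:6]([O:1]1)[CH:9]=[C:10]2c1cccs1>>O=[C:2]=[O:1].Cl[c:5]1[cH:8][cH:11][c:10](-c2cccs2)[cH:9][cH:6]1`. C5 carries the chlorine and stands next to C6, which carries the ring oxygen O1. C10 carries the thienyl ring and stands next to C11, which carries the carbonyl carbon C2. O1 and C2 make up the lactone bridge between C6 and C11, and the two drawn double bonds of the carbon ring are C5 to C8 and C9 to C10. As drawn, from left to right, this step is a retro-Diels-Alder loss of carbon dioxide from the bicyclic adduct of a 2-pyrone and an alkyne. Two bonds break, C11-C2 and C6-O1, and the six-membered carbon ring of C5, C6, C8, C9, C10 and C11 ends as a benzene ring.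

What might we look for from these structures alone? The forecaster reasoned that the gain of a benzene ring and of carbon dioxide should make the step strongly exothermic. The forecaster concluded that the transition state should sit early on the path. The forecaster judged C6-O1 to be the weaker bond of the two. The forecaster reasoned that O1 moving toward a second carbon-oxygen double bond should assist that cleavage. It expected C6-O1 to change before C11-C2. The forecaster pictured one continuous descent through one transition state, with no intermediate on the way. The forecaster argued that the new ring should ease the barrier, and that the thienyl group and the chlorine should not raise it.

Now we walk the path from the reactant end. What follows is electronic energy at B3LYP-D3(BJ)/def2-SVP in the gas phase wherever nothing else is named, with each barrier counted from the minimum at the reactant end of the path. By bond order is meant the Wiberg bond order in the IAO basis, by charge the IAO charge. We keep our eyes on C11-C2 and C6-O1 in the calculation: at 2% of the stretch of the path in which the bonds change the electronic energy at B3LYP-D3(BJ)/def2-SVP in the gas phase is 4.2 kcal/mol above the minimum at the reactant end of the path, with C11-C2 at 1.56 Å (bond order 0.88), C6-O1 at 1.58 Å (0.82).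

Where does the transition state lie? The transition state comes at 35% of the stretch of the path in which the bonds change. What do C11-C2 and C6-O1 look like there? At 35% of the stretch of the path in which the bonds change the electronic energy at B3LYP-D3(BJ)/def2-SVP in the gas phase is 14.5 kcal/mol above the minimum at the reactant end of the path, with C11-C2 at 1.72 Å (bond order 0.68), C6-O1 at 1.94 Å (0.44). How far have the two breaking bonds come at that point? The blind forecast that the transition state would be early holds: the two breaking bonds have made 38% of their change in bond order at the transition state, on average: by that measure (under 40% early, over 60% late) it is early; where it lies on the way, in per cent of the stretch, is another measure.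

How high is the barrier? From the calculation comes a barrier in electronic energy above the minimum at the reactant end of the path at ωB97M-V/def2-TZVP//B3LYP-D3(BJ)/def2-SVP in the gas phase that comes to 19.6 kcal/mol. Beside it stands a barrier in electronic energy above the minimum at the reactant end of the path at B3LYP-D3(BJ)/def2-SVP in the gas phase that comes to 14.5 kcal/mol. The blind forecast of 26.0 kcal/mol for the barrier in electronic energy above the minimum at the reactant end of the path at B3LYP-D3(BJ)/def2-SVP in the gas phase lies 11.5 kcal/mol over the calculated value.

Do C6-O1 and C11-C2 change together or one after the other? The blind forecast that C6-O1 would change before C11-C2 along the path holds: along the path C11-C2 lags behind C6-O1. On the stretch itself, C6-O1 is half changed at 35% of the stretch of the path in which the bonds change, while C11-C2 is half changed at 53% of that stretch. As for the shape of the whole profile, the blind forecast that the path would run in one stage holds: the path runs in one stage.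

We return to C11-C2 and C6-O1 on the descent: at 95% of the stretch of the path in which the bonds change the electronic energy at B3LYP-D3(BJ)/def2-SVP in the gas phase is 23.0 kcal/mol below the minimum at the reactant end of the path, with C11-C2 at 2.33 Å (bond order 0.09), C6-O1 at 2.38 Å (0.02). The point at 95% of that stretch is not the path's end: its energy stands 29.4 kcal/mol above the minimum at the product end of the path. The calculation gives a reaction energy of -52.4 kcal/mol in electronic energy between the minima at the two ends of the path at B3LYP-D3(BJ)/def2-SVP in the gas phase.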